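`CCOC(=O)[N-:5]/[N+:9](C)=[N:6]/C.C[CH:1]=[CH2:4]>>CCOC(=O)[N:5]1[N:9](C)[N:6](C)[CH2:4][C@@H:1]1C`

`COC(=O)C[N-:5]/[N+:9](C)=[N:6]/C.C[CH:1]=[CH2:4]>>COC(=O)C[N:5]1[N:9](C)[N:6](C)[CH2:4][C@@H:1]1C`

As drawn, from left to right, either reaction is a 1,3-dipolar cycloaddition of an azimine to an alkene.

The alkene is the same in both reactions: propene, with a methyl group on C1 and a bare methylene end at C4. The azimine core is the same as well. It is a chain of three nitrogens, N5, N9 and N6. N9 stands in the middle, carries a methyl group and the formal plus charge, and is double-bonded to N6, which carries a methyl group of its own. N5 carries the formal minus charge. Two bonds form in each reaction: N6-C4 and N5-C1. N6-N9 drops to a single bond, and C4-C1 drops to a single bond. No bond breaks as drawn. The one group that changes sits on N5, an atom that gains a bond. In the ethoxycarbonyl member, N5 is joined straight to the carbonyl carbon of an ethyl ester. In the (methoxycarbonyl)methyl member, N5 is joined to a methylene carbon, and that methylene carries a methyl ester. Each product is a neutral five-membered ring, a triazolidine, made of N5, N9, N6, C4 and C1. It has methyl groups on N9, N6 and C1, and the changed group stays on N5.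

Which barrier is the lower is said only for gaps over 1.0 kcal/mol; for either member a barrier is the height above the separated molecules; both kinds of energy are computed on one set of geometries, optimised at B3LYP-D3(BJ)/def2-SVP, with the harmonic frequencies from there; every barrier below is computed at B3LYP-D3(BJ)/def2-SVP in the gas phase; the free energies are for 298.15 K, each molecule taken as an ideal gas at 1 atm; two freely moving molecules have become one body at the saddle point, which trades translation and rotation for vibration, and the free energy counts this trade where the electronic energy does not. The members are compared by their endo transition states, and the exo ones are left out.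

For the ethoxycarbonyl member the barrier in electronic energy is 5.3 kcal/mol, for the (methoxycarbonyl)methyl member it is 21.4 kcal/mol; the gap is 16.1 kcal/mol, and the lower barrier is the ethoxycarbonyl member's.

In free energy the calculation gives 20.4 kcal/mol for the ethoxycarbonyl member and 35.8 kcal/mol for the (methoxycarbonyl)methyl member; the ethoxycarbonyl member's is the lower by 15.4 kcal/mol.

Going from electronic energy to free energy, the barrier of the ethoxycarbonyl member moves by +15.1 kcal/mol, that of the (methoxycarbonyl)methyl member by +14.4 kcal/mol; the gap between the two, counted as the (methoxycarbonyl)methyl member's barrier less the ethoxycarbonyl member's, changes from +16.1 kcal/mol to +15.4 kcal/mol, by 0.7 kcal/mol.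

Across 192 counted pairs of 165 reactions in this class, the sizes of the moves have these medians: 15.6 kcal/mol for a barrier, 0.5 kcal/mol for a gap; for eight of ten gaps the move is 0.9 kcal/mol or less; counted over the 120 pairs whose gap is called in electronic energy: the same order in free energy in 101, the other order in none, too close to call in 19; this pair is one of those counted.

Turning to a further pair of the class, carry the gap over from electronic energy to free energy unchanged and allow 0.9 kcal/mol, which covers eight cases of ten; a single barrier is another matter: its median move, 15.6 kcal/mol, is at least twice the gap's, 0.5 kcal/mol; how true the harmonic treatment is lies outside these numbers.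

This pair's gap moves by 0.7 kcal/mol, within the allowance of 0.9 kcal/mol; the ethoxycarbonyl member has the lower barrier in electronic energy and in free energy alike: the order holds.

How often such an estimate holds was counted on some computed cases of the class; for further cases it may hold less often.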